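What sits at the reacting atoms of this step, and which bonds change in it?

Start from the drawing, `C=CC[N+:9](=[CH2:5])[O-:2].C=CC[CH:7]=[CH2:1]>>C=CC[N:9]1[CH2:5][C@H:7](CC=C)[CH2:1][O:2]1`, and read the groups off each molecule. As drawn, from left to right, this step is a 1,3-dipolar cycloaddition of a nitrone to an alkene.

Take the nitrone, `C=CC[N+:9](=[CH2:5])[O-:2]`, atom by atom. Its nitrogen, N9, bears a formal positive charge and three substituents: an allyl group, the methylene carbon C5 through a double bond, and the oxygen O2. That oxygen bears a formal negative charge and has no other neighbour. C5 carries two hydrogens. The three reacting atoms of this molecule therefore lie in a row, C5, N9 and O2, with the allyl group on N9.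

The other molecule, `C=CC[CH:7]=[CH2:1]`, has five carbons and two terminal carbon-carbon double bonds, joined through one methylene carbon. One of these double bonds reacts, the one between C7 and C1. C1 is a terminal methylene carbon with two hydrogens. C7 carries one hydrogen and an allyl group made up of the remaining three carbons. The two reacting alkene carbons thus differ: one bears a substituent, the other bears none.

Now the changes. Two bonds form: C5-C7 joins the methylene carbon of the nitrone to the substituted alkene carbon, and O2-C1 joins the oxygen to the terminal methylene carbon. C5-N9 drops to a single bond, and C7-C1 drops to a single bond. The product holds a new ring of five atoms, N9, C5, C7, C1 and O2, and it has no formal charges. N9 keeps its allyl group, and C7, now a stereocentre, keeps its allyl group and its hydrogen.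

Geometries from B3LYP-D3(BJ)/def2-SVP; on them electronic energies in the gas phase, barriers from the separated molecules. From M06-2X/def2-TZVP to ωB97M-V/def2-TZVP this step's barrier goes from 14.6 kcal/mol to 14.0 kcal/mol: by -0.6 kcal/mol. The class's own record, 299 steps computed alike: a median move of -0.7 kcal/mol, eight of ten from -1.3 kcal/mol to -0.2 kcal/mol: this step lies inside that span. A next step of this class computed alike: its barrier at M06-2X/def2-TZVP plus the class's median, give or take 0.6 kcal/mol, is what to expect at ωB97M-V/def2-TZVP: it held in eight of ten or more of these steps. Tried on this step: 13.9 kcal/mol expected, 14.0 kcal/mol found at ωB97M-V/def2-TZVP: off by 0.1 kcal/mol, inside the allowance.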